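Which bonds have to be made and broken in the step `C[C:4]#[N+:2][O-:1].C[C:8](C(F)(F)F)=[O:7]>>C[C:4]1=[N:2][O:1][C@@:8](C)(C(F)(F)F)[O:7]1`, and how far does its barrier differ between two kinds of calculation?

The step drawn here, read from left to right, is a 1,3-dipolar cycloaddition of a nitrile oxide to a carbonyl group.

Two bonds have to be made, C4-O7 and O1-C8. Of the bonds already present, C4-N2 drops from a triple to a double bond and O7-C8 drops to a single bond; the drawn structures show these two as changes of order, with both links still in place in the product.

The molecule on the left, `C[C:4]#[N+:2][O-:1]`, is acetonitrile oxide: a chain of C4, N2 and O1 with a methyl group on C4. N2 carries the formal positive charge and O1 the formal negative charge, and O1 has N2 as its single neighbour. The second molecule, `C[C:8](=[O:7])C(F)(F)F`, is trifluoroacetone, a ketone. Its carbonyl carbon C8 bears a methyl group and a trifluoromethyl group, and its carbonyl oxygen O7 has C8 as its single neighbour.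

At the saddle point the reacting atoms form a ring of five atoms.

The product, `C[C:4]1=[N:2][O:1][C@@:8](C)(C(F)(F)F)[O:7]1`, holds a new five-membered ring with the two oxygen atoms O1 and O7 both on C8. C4 keeps its methyl group and now bears O7 and a double bond to N2, and the formal charges are gone. C8 now carries four different substituents, methyl, trifluoromethyl, O1 and O7, and is drawn as a stereocentre of one configuration.

On geometries from B3LYP-D3(BJ)/def2-SVP throughout: electronic energies in the gas phase, with barriers from the separated molecules. Between M06-2X/def2-TZVP and ωB97M-V/def2-TZVP this step's barrier moves by -3.1 kcal/mol: from 9.9 kcal/mol to 6.8 kcal/mol. That move has a median of -3.3 kcal/mol in its class (42 steps computed alike) and runs from -3.6 kcal/mol to -2.8 kcal/mol in eight of ten: this step lies inside that span. Add the class's median to a barrier at M06-2X/def2-TZVP: in eight of ten or more of these steps the sum lay within 0.5 kcal/mol of the barrier at ωB97M-V/def2-TZVP; on a next step of the class allow for as much. For this step the sum is 6.6 kcal/mol and the barrier at ωB97M-V/def2-TZVP 6.8 kcal/mol: 0.2 kcal/mol apart, within the allowance; without the median added the miss is 3.1 kcal/mol; this step is itself among the 42 steps counted.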